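`CC(=[NH2+])[C:3]1=[N:9][N:7]1[CH-]N`

Let us start at the board with the ring itself: three atoms, C3, N9 and N7, and the only bond that breaks in this step lies inside it. Here is the reactant, `CC(=[NH2+])[C:3]1=[N:9][N:7]1[CH-]N`. C3 is drawn with a double bond to N9 and a single bond to N7, and N9 and N7 are joined to each other, so the ring is closed by three bonds. Outside the ring, C3 carries a carbon that bears a methyl group and a positively charged nitrogen group. N7 carries a carbon with a formal negative charge, and that carbon bears an amino group.

Now the product, `CC(N)=[C:3]=[N:9]/[N:7]=C\N`. The ring is gone. N7-C3 breaks, and what remains is an open chain in which C3 has a double bond on either side, the iminium double bond has dropped to a single bond, N9 is still tied to N7, and N7 is drawn with a double bond to the carbon that held the negative charge. The formal charges of the reactant have vanished from the drawing. The transition state keeps the three atoms C3, N9 and N7 in their ring.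

So we have our questions. How long is N7-C3 where the bond changes set in, and what has the molecule paid in energy there? Where on the path does the transition state lie? How high is the barrier? Where does N7-C3 stand at the product end?

Two conventions go up in the corner of the board. For the energies, energies are given in electronic energy at B3LYP-D3(BJ)/def2-SVP in the gas phase, unless something else is named, and a barrier is counted from the minimum at the reactant end of the path. For the bonds, by bond order is meant the Wiberg bond order in the IAO basis, by charge the IAO charge.

We begin at the reactant end and keep our eyes on the ring bond between N7 and C3. The calculation gives this starting position: 1% into the stretch of the path in which the bonds change, the electronic energy at B3LYP-D3(BJ)/def2-SVP in the gas phase stands at 3.0 kcal/mol above the minimum at the reactant end of the path; N7-C3 is 1.42 Å long (bond order 0.90).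

Next we ask whether the changes come in separate episodes, and the calculation finds that along the path the bonds change in one stage.

Then we look for the top of the path. According to the calculation, the transition state lies at 60% of the stretch of the path in which the bonds change. As for the breaking bond, N7-C3 reaches half of its change at 66% of that stretch. The calculation adds that judged by how far the bond changes have come, the transition state is early.

How high is that top? The calculation gives a barrier of 8.1 kcal/mol in electronic energy above the minimum at the reactant end of the path at B3LYP-D3(BJ)/def2-SVP in the gas phase. With the energy taken again on the same geometries, it gives a barrier of 6.9 kcal/mol in electronic energy above the minimum at the reactant end of the path at ωB97M-V/def2-TZVP//B3LYP-D3(BJ)/def2-SVP in the gas phase.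

What is left is the far side, where we look once again at the distance between N7 and C3 and at the energy of the opened chain. The calculation finds that 96% into the stretch of the path in which the bonds change, the electronic energy at B3LYP-D3(BJ)/def2-SVP in the gas phase stands at -6.1 kcal/mol above the minimum at the reactant end of the path; N7-C3 is 2.02 Å long (bond order 0.09).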